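Question: how high is the barrier of the step `CO[c:6]1[cH:9][cH:7]o[cH:3]1.FC(F)[CH:4]=[O:5]>>CO[C:6]1=[CH:9][C@@H:7]2O[C@H:3]1[O:5][C@H:4]2C(F)F`, and what does that figure depend on?

In the five-membered ring of the first reactant, C3 and C7 both stand next to the ring oxygen. C3 also adjoins C6, which carries the methoxy group, while C7 adjoins C9. In the second reactant, C4 carries the difluoromethyl group and a double bond to O5. The bonds C7-C4 and C3-O5 form, C4-O5 drops to a single bond, and C9-C6 rises to a double bond. The path is the exo one, and the reacting atoms form a ring of six atoms at the transition state. The step drawn here, read from left to right, is a hetero-Diels-Alder reaction of a diene with a heterodienophile.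

The forecaster reasoned that the methoxy group would enrich the diene and that the difluoromethyl group would make the aldehyde a good dienophile. It reasoned that the ring would still have to give up its stabilisation and that the strong carbonyl pi bond would resist. It thought that both costs would work against that activation. For the two ends of the step, the forecaster reasoned that the new sigma bonds would roughly pay for the lost pi bonds and ring stabilisation. It expected the two oxygens on C3 to recover some stability, and it concluded that the reaction would release energy.

The setting, unless another is named: electronic energy, ωB97M-V/def2-TZVP//B3LYP-D3(BJ)/def2-SVP, the gas phase, with a barrier measured from the separated molecules. The calculation finds a 17.3 kcal/mol barrier in electronic energy above the separated molecules at ωB97M-V/def2-TZVP//B3LYP-D3(BJ)/def2-SVP in the gas phase. The blind forecast of 23.0 kcal/mol for the barrier in electronic energy above the separated molecules at ωB97M-V/def2-TZVP//B3LYP-D3(BJ)/def2-SVP in the gas phase was 5.7 kcal/mol too high.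

Now the kind of energy. With zero-point energy the step shows a 19.1 kcal/mol barrier in electronic energy with zero-point energy above the separated molecules at ωB97M-V/def2-TZVP//B3LYP-D3(BJ)/def2-SVP in the gas phase. Enthalpy gives an 18.2 kcal/mol barrier in enthalpy above the separated molecules at ωB97M-V/def2-TZVP//B3LYP-D3(BJ)/def2-SVP in the gas phase. The activation quantity that enters the rate of a step comes next: the height of the saddle point once heat and entropy terms are counted. The harmonic treatment gives a 32.4 kcal/mol barrier in free energy (harmonic, 1 atm) above the separated molecules at ωB97M-V/def2-TZVP//B3LYP-D3(BJ)/def2-SVP in the gas phase. Treating the low modes after Grimme gives a 32.9 kcal/mol barrier in free energy (low modes after Grimme, 1 atm) above the separated molecules at ωB97M-V/def2-TZVP//B3LYP-D3(BJ)/def2-SVP in the gas phase. A change of standard state gives a 30.5 kcal/mol barrier in free energy (harmonic, 1 M) above the separated molecules at ωB97M-V/def2-TZVP//B3LYP-D3(BJ)/def2-SVP in the gas phase. With both changes the step shows a 31.0 kcal/mol barrier in free energy (low modes after Grimme, 1 M) above the separated molecules at ωB97M-V/def2-TZVP//B3LYP-D3(BJ)/def2-SVP in the gas phase.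

Next comes the level of theory, on unchanged geometries. One set of structures, the saddle point and the minima on both sides as optimised at B3LYP-D3(BJ)/def2-SVP, gives a barrier in electronic energy above the separated molecules in the gas phase of 14.6 kcal/mol at B3LYP-D3(BJ)/def2-SVP, 19.1 kcal/mol at B3LYP/6-31G(d), 17.9 kcal/mol at ωB97X-D/6-311+G(d,p), 16.4 kcal/mol at ωB97X-D/def2-SVP and 17.3 kcal/mol at ωB97M-V/def2-TZVP. Starting from the geometry's own level, from B3LYP-D3(BJ)/def2-SVP to ωB97X-D/def2-SVP//B3LYP-D3(BJ)/def2-SVP the barrier, counted from the separated molecules, rises by 1.8 kcal/mol; both barriers are in electronic energy in the gas phase. Likewise, from B3LYP-D3(BJ)/def2-SVP to ωB97X-D/6-311+G(d,p)//B3LYP-D3(BJ)/def2-SVP the barrier, counted from the separated molecules, rises by 3.3 kcal/mol; both barriers are in electronic energy in the gas phase. In the same way, from B3LYP-D3(BJ)/def2-SVP to B3LYP/6-31G(d)//B3LYP-D3(BJ)/def2-SVP the barrier, counted from the separated molecules, rises by 4.5 kcal/mol; both barriers are in electronic energy in the gas phase.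

The step leads to a reaction energy of -2.5 kcal/mol in electronic energy between the minima at the two ends of the path at ωB97M-V/def2-TZVP//B3LYP-D3(BJ)/def2-SVP in the gas phase. The optimisation level gives a reaction energy of 3.4 kcal/mol in electronic energy between the minima at the two ends of the path at B3LYP-D3(BJ)/def2-SVP in the gas phase. The separate molecules give a reaction energy of -11.2 kcal/mol in electronic energy between the separate, relaxed molecules of the two sides at ωB97M-V/def2-TZVP//B3LYP-D3(BJ)/def2-SVP in the gas phase. The blind forecast of -5.0 kcal/mol for the reaction energy in electronic energy between the separate, relaxed molecules of the two sides at ωB97M-V/def2-TZVP//B3LYP-D3(BJ)/def2-SVP in the gas phase was 6.2 kcal/mol too high.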